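We begin at the reactant end of the path, before any bond has started to change. Take a good look at the whole step as drawn: `CC(C)[C:9]1=[CH:8][C@H:2](C)[C:6](=[O:4])[CH2:5]1>>CC(C)[C:9](/[CH:8]=[CH:2]\C)=[CH2:5].[C-:6]#[O+:4]`. The step drawn here, read from left to right, is a cheletropic loss of carbon monoxide from a cyclic ketone to a diene.

So what do you have on the left? One molecule, a ketone with a five-membered ring. Walk round that ring and you meet five carbons: C9, C8, C2, C6 and C5, and then C9 again. C6 is the carbonyl carbon, and it carries O4 through a double bond. Its two neighbours in the ring are C2 and C5. The ring's carbon-carbon double bond joins C8 and C9.

What sits on these atoms? C9 bears an isopropyl group. C8 bears one hydrogen. C2 bears a methyl group and one hydrogen, and it is the one stereocentre of the ring as drawn. C5 is a methylene group, with two hydrogens and no other substituent, and it stands between C6 and C9. Look at the two neighbours of the carbonyl carbon side by side: C2 carries the methyl group, C5 carries only hydrogens. The isopropyl group stands next to C5, on C9.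

And what do you have on the right? Two molecules. One is carbon monoxide, made of C6 and O4. The other is an open-chain diene, whose four-carbon backbone runs C5, C9, C8, C2.

Which bonds have to change? Two bonds break, C2-C6 and C5-C6, and with them both ties of C6 to the ring are lost. No pair of atoms that stood apart on the left becomes bonded on the right. Everything else is a change of order. C2-C8 rises to a double bond. C9-C5 rises to a double bond. C8-C9 drops to a single bond. C6-O4 is drawn double on the left and triple on the right, with a formal minus charge on C6 and a formal plus charge on O4.

Does any hydrogen change its carbon? None does. In the diene, C5 is a methylene end, C2 is the other end and keeps its methyl group and its hydrogen, C9 is an inner carbon and keeps the isopropyl group, and C8 is the other inner carbon and keeps its hydrogen.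

At B3LYP-D3(BJ)/def2-SVP in the gas phase: electronic energies, counted from the minimum at the reactant end of the path; a bond's progress is the share made of its change in Wiberg bond order between the path's two ends. 57.6 kcal/mol up to the saddle point, +29.4 kcal/mol from end to end of the path. The saddle point in numbers: C2-C6 2.09 Å (bond order 0.41) and C5-C6 2.17 Å (bond order 0.38). The 333 steps of its class, computed alike, have a median of 58% for how far the two breaking bonds have come at the saddle point, and eight of ten lie between 56% and 60%; here it is 59% on the mean: this step lies at the upper edge of that span. Cut in two at their median reaction energy, +28.4 kcal/mol, these steps part so: the less uphill half has its saddle points at a median of 57%, the other half at 58%: in this class the two halves do not part clearly; this step is of the more uphill half. Three classes, computed alike and ordered by their median reaction energies, each with that median and, behind it, the median of how far the bonds have come at its saddle points: 273 steps of the kind a 1,3-dipolar cycloaddition of a nitrile imine to an alkene: -56.0 kcal/mol, 23%; 342 steps of the kind a [2+2] cycloaddition of a ketene with a carbonyl compound to a beta-lactone: -30.7 kcal/mol, 34%; this step's own class, 333 steps: +28.4 kcal/mol, 58%.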